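I start with the drawing: `[CH3:9][OH:5].COc1cccc(/[CH:7]=[N:1]/C)c1>>[CH2:9]=[O:5].COc1cccc([CH2:7][NH:1]C)c1`. On the left, C9 holds O5 and H9, and O5 holds H5. In the imine, C7 is double-bonded to N1. C7 also carries the aryl ring with its methoxy group in the meta position, and N1 carries a methyl group. H9-C9 and O5-H5 break. H9-C7 and H5-N1 form. C9-O5 rises to a double bond, and C7-N1 drops to a single bond.

As drawn, from left to right, this step is an uncatalysed transfer of two hydrogens from an alcohol to an imine.

What should this cost? The forecaster expected a costly step between two neutral molecules with no catalyst to polarize either one. It reasoned that moving a hydride-like hydrogen from a saturated carbon to the imine carbon would demand distortion. The forecaster thought the proton transfer to a weakly basic nitrogen would not help much. It judged that the meta methoxy group would neither strongly activate nor deactivate.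

And where should the step end? The forecaster thought oxidising methanol to formaldehyde would be strongly uphill. It reasoned that reducing the imine would pay back a comparable amount. It thought conjugation of the carbon-nitrogen double bond with the aryl ring would trim that gain. The forecaster concluded that the step should be close to thermoneutral and slightly uphill.

I need a convention now: energies are given in electronic energy at ωB97M-V/def2-TZVP//B3LYP-D3(BJ)/def2-SVP in the gas phase, unless something else is named, and a barrier is counted from the separated molecules. The calculation places the saddle point at a barrier of 30.9 kcal/mol in electronic energy above the separated molecules at ωB97M-V/def2-TZVP//B3LYP-D3(BJ)/def2-SVP in the gas phase. The blind forecast of 38.0 kcal/mol for the barrier in electronic energy above the separated molecules at ωB97M-V/def2-TZVP//B3LYP-D3(BJ)/def2-SVP in the gas phase lies 7.1 kcal/mol over the calculated value.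

Now I go through the kinds of energy. Zero-point energy is the vibrational energy a molecule keeps even in its lowest state. With that term included, I reach a barrier of 29.8 kcal/mol in electronic energy with zero-point energy above the separated molecules at ωB97M-V/def2-TZVP//B3LYP-D3(BJ)/def2-SVP in the gas phase. Enthalpy comes next, with a barrier of 28.8 kcal/mol in enthalpy above the separated molecules at ωB97M-V/def2-TZVP//B3LYP-D3(BJ)/def2-SVP in the gas phase. Then free energy enters, and I write down a barrier of 41.6 kcal/mol in free energy (harmonic, 1 atm) above the separated molecules at ωB97M-V/def2-TZVP//B3LYP-D3(BJ)/def2-SVP in the gas phase. The treatment of low modes brings a barrier of 42.2 kcal/mol in free energy (low modes after Grimme, 1 atm) above the separated molecules at ωB97M-V/def2-TZVP//B3LYP-D3(BJ)/def2-SVP in the gas phase. I change the standard state and find a barrier of 39.7 kcal/mol in free energy (harmonic, 1 M) above the separated molecules at ωB97M-V/def2-TZVP//B3LYP-D3(BJ)/def2-SVP in the gas phase. With both changes in place, I have a barrier of 40.3 kcal/mol in free energy (low modes after Grimme, 1 M) above the separated molecules at ωB97M-V/def2-TZVP//B3LYP-D3(BJ)/def2-SVP in the gas phase.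

Next I move the zero of the count. The two partners can start from their complex, and there I find a barrier of 40.9 kcal/mol in electronic energy above the complex of the two partners at ωB97M-V/def2-TZVP//B3LYP-D3(BJ)/def2-SVP in the gas phase. The same complex, in free energy, gives a barrier of 39.6 kcal/mol in free energy (harmonic, 1 M) above the complex of the two partners at ωB97M-V/def2-TZVP//B3LYP-D3(BJ)/def2-SVP in the gas phase. Counted from the complex of the two partners the barrier in electronic energy at B3LYP-D3(BJ)/def2-SVP in the gas phase is 15.7 kcal/mol higher than counted from the separated molecules. Keep basis-set superposition in mind: with a double-zeta basis, partners that sit close use each other's basis functions, so the complex and the saddle point both come out a few kcal/mol too low relative to the separated molecules.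

Now I turn to where the step leads. I get a reaction energy of 11.0 kcal/mol in electronic energy between the minima at the two ends of the path at ωB97M-V/def2-TZVP//B3LYP-D3(BJ)/def2-SVP in the gas phase. I note a reaction energy of 14.1 kcal/mol in electronic energy between the minima at the two ends of the path at B3LYP-D3(BJ)/def2-SVP in the gas phase. I find a reaction energy of 3.8 kcal/mol in electronic energy between the separate, relaxed molecules of the two sides at ωB97M-V/def2-TZVP//B3LYP-D3(BJ)/def2-SVP in the gas phase. The blind forecast of 3.0 kcal/mol for the reaction energy in electronic energy between the separate, relaxed molecules of the two sides at ωB97M-V/def2-TZVP//B3LYP-D3(BJ)/def2-SVP in the gas phase lies 0.8 kcal/mol under the calculated value and counts as a hit.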